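Start with the two partners as drawn. The azide `COC(=O)[N:5]=[N+:6]=[N-:1]` carries an ester group on N5, and its chain runs N5, N6, N1, with N1 at the free end. The alkyne `COC(OC)[C:3]#[CH:8]` has a dimethyl acetal carbon on C3, and C8 carries a hydrogen. The whole step reads `COC(=O)[N:5]=[N+:6]=[N-:1].COC(OC)[C:3]#[CH:8]>>COC(=O)[n:5]1[n:6][n:1][cH:8][c:3]1C(OC)OC`. As drawn, from left to right, this step is a 1,3-dipolar cycloaddition of an azide to an alkyne. The new bonds are N5-C3 and N1-C8. The product is a five-membered ring of three nitrogens and two carbons. The ester group on N5 and the acetal carbon on C3 end up on neighbouring ring atoms.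

The forecaster reasoned that the ester group would pull electron density out of the azide and make it more reactive toward the alkyne. It expected the ester and the acetal side by side to cost some energy at the transition state. The forecaster judged that the pull of the ester would keep the barrier below that of a plain alkyl azide with a plain alkyne. The forecaster reasoned that two new bonds in a stable ring should pay well for the loss of the dipole and the triple bond, and it expected the neighbouring groups to trim that gain a little.

Time to put figures on it: what follows is electronic energy at ωB97M-V/def2-TZVP on geometries from B3LYP-D3(BJ)/def2-SVP in the gas phase, with each barrier counted from the separated molecules, wherever nothing else is named. The calculation gives an 18.5 kcal/mol barrier at ωB97M-V/def2-TZVP//B3LYP-D3(BJ)/def2-SVP in the gas phase, in electronic energy, above the separated molecules. The blind forecast of 22.0 kcal/mol for the barrier in electronic energy above the separated molecules at ωB97M-V/def2-TZVP//B3LYP-D3(BJ)/def2-SVP in the gas phase came out 3.5 kcal/mol too high.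

That bare figure leaves out vibration. Zero-point energy is the energy of vibration that a molecule keeps even with all heat taken away. With that term in, the saddle point stands at a 19.1 kcal/mol barrier at ωB97M-V/def2-TZVP//B3LYP-D3(BJ)/def2-SVP in the gas phase, in electronic energy with zero-point energy, above the separated molecules. Enthalpy brings an 18.8 kcal/mol barrier at ωB97M-V/def2-TZVP//B3LYP-D3(BJ)/def2-SVP in the gas phase, in enthalpy, above the separated molecules. Free energy brings a 31.5 kcal/mol barrier at ωB97M-V/def2-TZVP//B3LYP-D3(BJ)/def2-SVP in the gas phase, in free energy (harmonic, 1 atm), above the separated molecules. At B3LYP-D3(BJ)/def2-SVP in the gas phase, free energy (harmonic, 1 atm) in place of electronic energy raises the barrier, counted from the separated molecules, by 13.0 kcal/mol. Treating the low modes separately yields a 32.7 kcal/mol barrier at ωB97M-V/def2-TZVP//B3LYP-D3(BJ)/def2-SVP in the gas phase, in free energy (low modes after Grimme, 1 atm), above the separated molecules. The other standard state yields a 29.6 kcal/mol barrier at ωB97M-V/def2-TZVP//B3LYP-D3(BJ)/def2-SVP in the gas phase, in free energy (harmonic, 1 M), above the separated molecules. Both changes at once yield a 30.8 kcal/mol barrier at ωB97M-V/def2-TZVP//B3LYP-D3(BJ)/def2-SVP in the gas phase, in free energy (low modes after Grimme, 1 M), above the separated molecules.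

Now hold the structures fixed and change the method. One set of structures, the saddle point and the minima on both sides as optimised at B3LYP-D3(BJ)/def2-SVP, gives a barrier in electronic energy above the separated molecules in the gas phase of 11.1 kcal/mol at B3LYP-D3(BJ)/def2-SVP, 9.8 kcal/mol at B3LYP-D3(BJ)/6-31G(d), 20.9 kcal/mol at ωB97X-D/def2-TZVP and 18.5 kcal/mol at ωB97M-V/def2-TZVP. In electronic energy in the gas phase, the change from B3LYP-D3(BJ)/def2-SVP to ωB97X-D/def2-TZVP//B3LYP-D3(BJ)/def2-SVP raises the barrier, counted from the separated molecules, by 9.8 kcal/mol. In electronic energy in the gas phase, the change from B3LYP-D3(BJ)/def2-SVP to B3LYP-D3(BJ)/6-31G(d)//B3LYP-D3(BJ)/def2-SVP lowers the barrier, counted from the separated molecules, by 1.3 kcal/mol.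

Where does the step lead? The path closes with a -62.2 kcal/mol reaction energy at ωB97M-V/def2-TZVP//B3LYP-D3(BJ)/def2-SVP in the gas phase, in electronic energy, between the minima at the two ends of the path. The geometry's own method returns a -60.3 kcal/mol reaction energy at B3LYP-D3(BJ)/def2-SVP in the gas phase, in electronic energy, between the minima at the two ends of the path. The calculation also shows a -67.8 kcal/mol reaction energy at ωB97M-V/def2-TZVP//B3LYP-D3(BJ)/def2-SVP in the gas phase, in electronic energy, between the separate, relaxed molecules of the two sides. The blind forecast of -64.0 kcal/mol for the reaction energy in electronic energy between the separate, relaxed molecules of the two sides at ωB97M-V/def2-TZVP//B3LYP-D3(BJ)/def2-SVP in the gas phase came out 3.8 kcal/mol too high.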